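The first partner, `[CH:7]#[N+:1][O-:6]`, is a chain of three heavy atoms. C7 carries one hydrogen and is drawn with a triple bond to N1; N1 bears a formal positive charge, and the terminal O6 a formal negative one. The second partner, `CN(C)/[CH:9]=[CH:5]/C=O`, is an alkene between C9 and C5. C9 carries a dimethylamino group and C5 carries an aldehyde group, the two placed trans across the double bond.

The product, `CN(C)[C@@H:9]1[O:6][N:1]=[CH:7][C@H:5]1C=O`, is a ring of five atoms running C9, O6, N1, C7, C5. Two bonds form: C7-C5 is a new bond between carbon atoms, and O6-C9 is a new bond between oxygen and carbon. Within the ring, C7-N1 drops to a double bond and C5-C9 drops to a single bond. The dimethylamino group ends up on the carbon next to the ring oxygen, and the aldehyde group on the carbon next to C7.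

Several things are left open by the drawing. Do the two new bonds close in one stage or in two? Where along the path does the energy reach its top, and how high is that top? How far apart are the atoms of each new bond at that place? Does one of the two new bonds run in front of the other?

The number of stages comes before everything else, and the computed reaction path settles it: the path has a single stage. The reacting atoms form a ring of five atoms at the transition state, and there the aldehyde carbonyl group is turned s-trans to the reacting C5-C9 double bond.

Two conventions are needed to follow the path. On the bonds, bond orders are Wiberg bond orders in the IAO basis. On the energies, energies are given in electronic energy at B3LYP-D3(BJ)/def2-SVP in the gas phase, unless something else is named, and a barrier is counted from the complex of the two partners.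

Where does the top lie? In the calculation, the transition state comes at 26% of the stretch of the path in which the bonds change. The things to look at there are the two gaps that must close, one from C7 to C5 and one from O6 to C9, each with its bond order. At this place, 26% into the stretch of the path in which the bonds change, the electronic energy at B3LYP-D3(BJ)/def2-SVP in the gas phase stands at 18.9 kcal/mol above the complex of the two partners; C7-C5 is 2.11 Å long (bond order 0.34), O6-C9 is 2.57 Å long (0.14).

How high is the climb? The optimised structures yield a barrier of 18.9 kcal/mol in electronic energy above the complex of the two partners at B3LYP-D3(BJ)/def2-SVP in the gas phase. Energies on the same geometries with the second method lead to a barrier of 19.4 kcal/mol in electronic energy above the complex of the two partners at ωB97M-V/def2-TZVP//B3LYP-D3(BJ)/def2-SVP in the gas phase.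

What remains to be followed is the product side of the path. The same two gaps are the thing to watch, and with them the energy relative to the complex. How does the ring stand at a place beyond the top? 73% into the stretch of the path in which the bonds change, the electronic energy at B3LYP-D3(BJ)/def2-SVP in the gas phase stands at 1.6 kcal/mol below the complex of the two partners; C7-C5 is 1.55 Å long (bond order 0.91), O6-C9 is 2.03 Å long (0.47).

One question is still open: which of the two new bonds runs in front? Over the whole course, along the path O6-C9 lags behind C7-C5.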